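The bonds to be made and broken are read from the labelled reaction, `C/C(C1CCC1)=[C:4]1/[CH2:3][C:6](=O)[O:2]1>>CC(C1CCC1)=[C:4]=[CH2:3].O=[C:6]=[O:2]`. The step drawn here, read from left to right, is a loss of carbon dioxide from a 4-alkylidene beta-lactone to an allene. Two bonds break, C3-C6 and O2-C4, and no pair of atoms that stand apart in the reactant is joined in the products. The reactant, `C/C(=[C:4]1/[CH2:3][C:6](=O)[O:2]1)C1CCC1`, contains a four-membered lactone ring and, in its cyclobutyl group, a four-membered ring of carbon atoms. The lactone ring runs through C4, C3, C6 and O2: C4 is bonded to C3 and O2, and C6 is bonded to C3 and O2. C3 is a methylene carbon with two hydrogens. C6 is the carbonyl carbon, with a doubly bonded oxygen outside the ring. C4 carries an exocyclic double bond to a carbon that bears a methyl group and the cyclobutyl group. The product side holds two separate molecules. One is the allene `[CH2:3]=[C:4]=C(C)C1CCC1`, with C4 as its central carbon and C3 as its methylene end. C3-C4 rises to a double bond. The other is carbon dioxide, `O=[C:6]=[O:2]`, built from C6, O2 and the carbonyl oxygen. C6-O2 rises to a double bond. Both levels are run on one set of geometries, from B3LYP-D3(BJ)/def2-SVP; by reaction energy is meant the difference between the separate, relaxed molecules of the two sides; the energies are electronic, in the gas phase. This step's reaction energy reads 0.0 kcal/mol at M06-2X/def2-TZVP and 1.2 kcal/mol at ωB97M-V/def2-TZVP: a shift of +1.2 kcal/mol. Within the class, over 60 counted steps, shifts run from +1.3 kcal/mol to +2.1 kcal/mol in eight cases of ten, with a median of +1.5 kcal/mol; this step, one of those counted, lies under that span. For a further step of this class, the estimate of the reaction energy at ωB97M-V/def2-TZVP is the value at M06-2X/def2-TZVP plus 1.5 kcal/mol, allowing 0.6 kcal/mol, as far as that span reaches from the median; the margin tells how well the one level can stand in for the other in this class, not how accurate either is. This step by the rule: 0.0 kcal/mol plus 1.5 kcal/mol comes to 1.5 kcal/mol, where ωB97M-V/def2-TZVP gives 1.2 kcal/mol; the difference, 0.3 kcal/mol, is inside the margin; a step beyond the span's end nearer the median can still lie inside the margin, which is the span's longer side.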